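Two bonds have to break in `C[C@@]1(Cl)C[C@H:9]2[CH:7]=[CH:1][C@@H:5]1[C:4](=O)[O:2]2>>O=[C:4]=[O:2].C[C@@]1(Cl)C[CH:9]=[CH:7][CH:1]=[CH:5]1`: C5-C4 and C9-O2. No new bond joins atoms that were apart in the reactant. Around the two breaks, the drawn bond orders shift: C5-C1 rises to a double bond, C7-C9 rises to a double bond, O2-C4 rises to a double bond, and C1-C7 drops to a single bond. Let us read the reactant slowly. C4, with its carbonyl oxygen, and O2 form a bridge linking C5 to C9. Take the bridge away and a six-membered carbon ring remains, with a methyl group and a chlorine on one carbon. That bridge leaves as carbon dioxide, and the ring stays behind with two double bonds. C7 and C1 share the one double bond of the reactant's ring; in the product the double bonds join C9 to C7 and C1 to C5. The carbon bearing the chlorine and the methylene group take part in none of these changes as drawn.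

The step drawn here, read from left to right, is a retro-Diels-Alder loss of carbon dioxide from the bicyclic adduct of a 2-pyrone and an alkene.

How high is the saddle point on this path? And when a colleague asks us for the barrier, which of several numbers do we write down? What happens to it when we swap the kind of energy, and what happens when we keep the structures and swap the method?

For the whole discussion, unless something else is named, barriers are counted from the reactant at its lowest located minimum and given in electronic energy, in the gas phase, at ωB97M-V/def2-TZVP//B3LYP-D3(BJ)/def2-SVP. For our saddle point the calculation gives a 38.7 kcal/mol barrier above the reactant at its lowest located minimum, in electronic energy at ωB97M-V/def2-TZVP//B3LYP-D3(BJ)/def2-SVP in the gas phase. Now we walk through the kinds of energy, one at a time, from that starting line.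

Zero-point energy enters next, and we write down a 36.1 kcal/mol barrier above the reactant at its lowest located minimum, in electronic energy with zero-point energy at ωB97M-V/def2-TZVP//B3LYP-D3(BJ)/def2-SVP in the gas phase. The enthalpy of activation is the enthalpy of the saddle point minus the enthalpy of the reactant, with zero-point and thermal energy included on top of the electronic energy. For our step we note a 36.5 kcal/mol barrier above the reactant at its lowest located minimum, in enthalpy at ωB97M-V/def2-TZVP//B3LYP-D3(BJ)/def2-SVP in the gas phase. Free energy is the next entry on the board, with a 35.7 kcal/mol barrier above the reactant at its lowest located minimum, in free energy (harmonic, 1 atm) at ωB97M-V/def2-TZVP//B3LYP-D3(BJ)/def2-SVP in the gas phase. With the other standard state we write a 35.7 kcal/mol barrier above the reactant at its lowest located minimum, in free energy (harmonic, 1 M) at ωB97M-V/def2-TZVP//B3LYP-D3(BJ)/def2-SVP in the gas phase. Then we treat the low modes after Grimme and have a 35.8 kcal/mol barrier above the reactant at its lowest located minimum, in free energy (low modes after Grimme, 1 atm) at ωB97M-V/def2-TZVP//B3LYP-D3(BJ)/def2-SVP in the gas phase. The final entry in this column is a 35.8 kcal/mol barrier above the reactant at its lowest located minimum, in free energy (low modes after Grimme, 1 M) at ωB97M-V/def2-TZVP//B3LYP-D3(BJ)/def2-SVP in the gas phase.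

Now we leave the kinds of energy alone, hold the structures fixed and swap only the method. Keeping the structures of the saddle point and of the minima on both sides as B3LYP-D3(BJ)/def2-SVP gave them, the barrier in electronic energy above the reactant at its lowest located minimum in the gas phase is 32.0 kcal/mol at B3LYP-D3(BJ)/def2-SVP, 31.8 kcal/mol at B3LYP/6-31G(d), 38.7 kcal/mol at M06-2X/6-311+G(d,p) and 38.7 kcal/mol at ωB97M-V/def2-TZVP. Let us take the shifts against the geometry's own level one by one. Going from B3LYP-D3(BJ)/def2-SVP to B3LYP/6-31G(d)//B3LYP-D3(BJ)/def2-SVP, in electronic energy in the gas phase, moves the barrier, counted from the reactant at its lowest located minimum, by 0.2 kcal/mol: the two values count as about the same. Going from B3LYP-D3(BJ)/def2-SVP to M06-2X/6-311+G(d,p)//B3LYP-D3(BJ)/def2-SVP, in electronic energy in the gas phase, raises the barrier, counted from the reactant at its lowest located minimum, by 6.7 kcal/mol.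

Where does the step lead? The step has a -7.2 kcal/mol reaction energy between the minima at the two ends of the path, in electronic energy at ωB97M-V/def2-TZVP//B3LYP-D3(BJ)/def2-SVP in the gas phase. The path also shows a -10.5 kcal/mol reaction energy between the minima at the two ends of the path, in electronic energy at B3LYP-D3(BJ)/def2-SVP in the gas phase.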